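How far can one get with this amine and its bromide-bearing chain from the structures alone?

Let us go through it patiently. The forecaster could see the structures, the bonds that change, the level and the medium; it could see no number from the calculation. This is the step it was shown: `[N:3](C[C@H]1O[C@@H](n2c3ncnc(N)c3nc2)[C@@H]([C@@H]1O)O)(CCC[CH2:6][Br:9])CC[C@H](C(=O)O)N>>[C@@H]1([C@H]([C@@H](O[C@@H]1C[N+:3]1([CH2:6]CCC1)CC[C@@H](N)C(O)=O)n1c2ncnc(N)c2nc1)O)O.[Br-:9]`.

The change drawn is a displacement of bromide by an amine of the same chain, which closes a ring.

Read the drawing before anything else. In the reactant, N3 carries three carbon groups: a methylene on a sugar ring that bears adenine, a two-carbon link to the carbon with the amino and carboxylic acid groups, and a chain of four carbons ending at C6, which holds Br9. Two bonds change: N3-C6 forms and C6-Br9 breaks. The product contains a new ring of five atoms, four carbons and one nitrogen. That nitrogen bears a formal positive charge, and bromide stands apart as the anion.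

The forecaster reasoned that a neutral molecule must separate charge in the gas phase and that this would be the main difficulty. It reasoned that the tether would hold the nucleophile close and that closing a ring of this size should cost little. Bromide was expected to be a good leaving group, and the forecaster thought a tertiary amine a strong nucleophile. The forecaster thought the ribose hydroxyl groups, the carboxylic acid group or the amino group might stabilise the departing bromide. It argued that the reactant might hold some of the same favourable contacts, so that only part of this benefit would be gained. It pictured a transition state like an ion pair, with the carbon-bromine bond strongly stretched and the new bond to nitrogen fairly advanced.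

Now to the numbers.

The neural network potential OrbMol v2 gave the structures and energies.

Energies are gas-phase free energy (Grimme's treatment of low modes, 1 atm and 298 K), counted from the reactant-side minimum.

The step comes with a reaction energy of 4.6 kcal/mol between the minima at either end, with the products still together as an ion pair. To get over the saddle point, the molecule faces a 26.7 kcal/mol barrier. The blind forecast of 22.0 kcal/mol for the barrier was 4.7 kcal/mol too low. The path was traced from a single initial conformer.

Next, the geometry, and with it a second measure of each bond. The Wiberg bond orders were computed with GFN2-xTB.

On the leaving side, the computed structures have a C6-Br9 separation of 1.95 Å at the reactant end. Next comes C6-Br9 at 2.53 Å in the transition structure. The forecast of 2.55 Å for C6-Br9 was 0.02 Å too long. The same saddle point shows a C6-Br9 bond order of 0.53.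

On the nitrogen side, the product has N3-C6 of length 1.51 Å at the end of the path. The saddle point has an N3-C6 bond order of 0.34 at the saddle, and beside it stands N3-C6 at 2.02 Å at the saddle point. The forecast of 2.05 Å for N3-C6 lay 0.03 Å too long. The potential imitates ωB97M-V in def2-TZVPD. The uphill reaction energy belongs to the gas phase. A polar solvent stabilises the ammonium and bromide ions, and there such a ring closure runs downhill.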